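Same atoms, same bonds, same drawing on both sides of this step: `c1(cc(Nc2[c:1](c3[n:4]c(cc(O)n3n2)C)[C:5]([NH:6][c:8]2c(C)c(C)cc[cH:2]2)=[O:7])ccc1Cl)Cl`. Reading across, a dimethylphenyl ring holds N6 through C8, and N6 carries H6 and the carbonyl carbon C5. C5 bears O7 and joins C1 of a fused bicyclic heterocycle, where an anilino group with a dichlorophenyl ring sits beside C1 and the ring nitrogen N4 lies a little farther round. No bond forms or breaks: this is a turn about the carbon-nitrogen bond in an N-aryl amide. The moving part is C5-N6, the link between the carbonyl carbon and the nitrogen that holds the aryl ring. Behind coordinates and energies stands a neural network potential, OrbMol v2.

The forecaster had the kind of step, the drawing and a short note on the start, and no number. It took the start for the usual secondary amide arrangement, with C8 on the side of O7 and H6 turned toward the fused rings, and judged that form especially favoured: H6 could reach N4 in a hydrogen bond while the anilino hydrogen across C1 bonded to O7, locking the carbonyl flat against the heterocycle. Turning about C5-N6 would break the contact between H6 and N4 and remove the nitrogen lone pair's donation into the carbonyl, and the dimethylphenyl ring, already twisted by its ortho methyl, seemed too weak a competitor for that lone pair to spoil the amide resonance, which pushed the barrier up, while the electron-rich heteroaryl pulled it down a little. The forecaster then started from the barrier of a plain anilide and added the cost of the lost hydrogen bond. At the finish it pictured the aryl pushed toward the heterocycle and N4 with H6 sitting uselessly beside O7, a penalty from the geometry, the lost hydrogen bond and crowding, partly relieved by the aryl twisting and stacking over the heterocycle. At the top it had C5-N6 losing its partial double character and stretching.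

Now the calculation. OrbMol v2 was fitted to ωB97M-V in def2-TZVPD. The side of O7 is held by C8 at the outset and by H6 at the finish. Energies are gas-phase electronic energy, measured from the first minimum. The step climbs over a 19.4 kcal/mol barrier. The barrier belongs to one starting conformer. The guess of 20.0 kcal/mol for the barrier proved 0.6 kcal/mol too high. The end lies 5.8 kcal/mol above the start, which leaves a barrier of 13.6 kcal/mol for the way back. On end minus start the forecaster named 9.0 kcal/mol, which is 3.2 kcal/mol too high.

On to the geometry. At the top C5-N6 measures 1.43 Å; it is 1.36 Å at the outset and 1.37 Å at the finish. The guess of 1.44 Å for the axis at the transition state came out 0.01 Å too long. The angle sum at N6 reads about 350° at the top, against 360° at the outset and 356° at the finish. Check the other bonds at the carbonyl carbon: at the outset C5-C1 is 1.46 Å, at the top 1.44 Å, at the finish 1.46 Å, and C5-O7 moves from 1.23 Å through 1.22 Å at the top to 1.23 Å. Track the contact the forecast leaned on: the distance H6···N4 moves from 2.1 Å at the outset to 3.5 Å at the top and to 4.2 Å at the finish. N6-C8 turns as well on the way: the tilt about N6-C8, counted from flat, moves from about 10° through about 20° at the top to about 40°. At the outset the torsion O7-C5-N6-H6 is about 180°, at the top 76°, at the finish about 5°. At the outset the torsion O7-C5-N6-C8 is about 0°, at the top -66°, at the finish about -150°. At the top C8 and H6 straddle the carbonyl plane and lean toward O7. Only one of the two ways over the top was calculated.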